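`C[C:4]1(C)[C:3]([N+](=O)[O-])=[CH:6][CH2:5][S:7]1(=O)=O`

Two bonds have to break and none has to form: C4-S7 and C5-S7, the two links of S7 to carbon, in `C[C:4]1(C)[C:3]([N+](=O)[O-])=[CH:6][CH2:5][S:7]1(=O)=O>>C[C:4](C)=[C:3]([N+](=O)[O-])[CH:6]=[CH2:5].O=[S:7]=O`. The reactant holds a ring of five atoms. Going round it, one meets S7, C4, C3, C6 and C5. S7 carries two oxygen atoms, C4 carries two methyl groups, C3 carries the nitro group and is joined by a double bond to C6, and C5 is a methylene group. Both C4 and C5 are bonded to S7, so the ring has to open on both sides of the sulfur atom. On the right of the arrow the ring is gone. The carbon chain C4, C3, C6, C5 stands open, with the nitro group still on C3 and the two methyl groups still on C4, and S7 stands apart as a molecule of its own with its two oxygen atoms. The drawing of that chain has double bonds at C4-C3 and C6-C5 and a single bond at C3-C6. As drawn, from left to right, this step is a cheletropic loss of sulfur dioxide from a 3-sulfolene to a diene.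

To follow S7 and its two carbon neighbours along the path, distances and bond orders are needed, with an energy beside them. The bond orders are of Wiberg's kind, in the IAO basis. Here the level is B3LYP-D3(BJ)/def2-SVP in the gas phase, energies are told in electronic energy and a barrier is measured from the minimum at the reactant end of the path, save where something else is named.

The first atoms to look at are C4, C5 and S7. How far do C4 and C5 stand from S7 on the climb? The point at 26% of the stretch of the path in which the bonds change has an electronic energy at B3LYP-D3(BJ)/def2-SVP in the gas phase of 16.7 kcal/mol above the minimum at the reactant end of the path, with 2.15 Å for C4-S7 (bond order 0.50), 2.06 Å for C5-S7 (0.57).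

The path has a single stage. The next thing to find is the top of the path. Where, along the stretch that carries C4-S7 and C5-S7 through their change, does the transition state lie? The transition state lies at 47% of the stretch of the path in which the bonds change.

That place on the path has a height. How high is the transition state? The calculation gives a 22.6 kcal/mol barrier in electronic energy above the minimum at the reactant end of the path at B3LYP-D3(BJ)/def2-SVP in the gas phase. Beside it stands a 36.5 kcal/mol barrier in electronic energy above the minimum at the reactant end of the path at ωB97M-V/def2-TZVP//B3LYP-D3(BJ)/def2-SVP in the gas phase.

The same two bonds can be asked about once more at the top. How far have they got through their change at the transition state? At the transition state the two breaking bonds stand, on average, at 58% of their change in bond order; under 40% counts as early and over 60% as late, so it is central; the per cent of the stretch measures something else, the place on the way.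

Beyond the transition state, S7 and its neighbours C4 and C5 remain the atoms to look at. What separates them there? The point at 98% of the stretch of the path in which the bonds change has an electronic energy at B3LYP-D3(BJ)/def2-SVP in the gas phase of 13.2 kcal/mol above the minimum at the reactant end of the path, with 2.82 Å for C4-S7 (bond order 0.05), 2.94 Å for C5-S7 (0.05). The path goes on beyond the point at 98% of that stretch: the energy there is still 12.4 kcal/mol above the minimum at the product end of the path. The step comes out with a 0.8 kcal/mol reaction energy in electronic energy between the minima at the two ends of the path at B3LYP-D3(BJ)/def2-SVP in the gas phase. On the same geometries the more reliable ωB97M-V/def2-TZVP gives this step a reaction energy of +11.4 kcal/mol.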